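Which bonds have to be made and which broken, between which labelled atoms, when the two molecules of `c1ccc([C:2]#[N+:6][CH2-:1])cc1.c1coc([C:3]#[CH:7])c1>>c1ccc([C:2]2=[N:6][CH2:1][C:3](c3ccco3)=[CH:7]2)cc1` become one?

As drawn, from left to right, this step is a 1,3-dipolar cycloaddition of a nitrile ylide to an alkyne.

C2-C7 and C1-C3 have to be made; these two are the new bonds of the product. No bond has to be broken outright, as every pair of atoms bonded on the left stays bonded on the right. The left side holds two molecules. One is the nitrile ylide `[CH2-:1][N+:6]#[C:2]c1ccccc1`, in which N6 stands between C2 and C1 and carries the formal positive charge. C1 is a methylene end with the formal negative charge, and C2 bears a phenyl group. The other is the alkyne `[CH:7]#[C:3]c1ccco1`, a furan ring that carries the triple bond on the ring carbon next to oxygen. C3 is the alkyne carbon attached to that ring, and C7 is the terminal carbon with one hydrogen. The right side holds one neutral molecule, `[CH:7]1=[C:3](c2ccco2)[CH2:1][N:6]=[C:2]1c1ccccc1`, a five-membered ring of one nitrogen and four carbons. The new bond C2-C7 ties the phenyl-bearing carbon of the ylide to the hydrogen-bearing end of the alkyne, and the new bond C1-C3 ties the methylene end to the furan-bearing carbon. C7-C3 drops to a double bond. The triple bond drawn between C2 and N6 is a double bond in the product, and both formal charges are gone.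

Everything here is at B3LYP-D3(BJ)/def2-SVP in the gas phase, the geometries and harmonic frequencies too; for both reaction energies the reactant side's energy is taken off the product side's: a difference between the separate, relaxed molecules of the two sides; the class is one in which two molecules become one. This step has an electronic reaction energy of -97.6 kcal/mol; with zero-point energy it stands at -92.0 kcal/mol: a correction of +5.6 kcal/mol. The correction is a change in zero-point energy, the energy that every vibration keeps even at absolute zero: where two molecules join, part of their translation and rotation turns into new vibrations, which add to the product side's zero-point energy. Over 22,029 computed steps of every class in which two molecules become one (up to 28 non-hydrogen atoms), the correction has a median of +4.5 kcal/mol, and four in five lie between +3.4 kcal/mol and +5.6 kcal/mol; a step of an unknown class can go by this: add 4.5 kcal/mol to its electronic reaction energy, give or take 1.1 kcal/mol. That count is mostly of cycloadditions, though, and a whole class of any kind can lie outside its margin. Counting this class alone, 296 steps give a median correction of +5.7 kcal/mol, four in five between +5.4 kcal/mol and +6.4 kcal/mol; this step's own correction lies inside that range. Knowing the class sharpens the estimate: add 5.7 kcal/mol to the electronic reaction energy of a further step to reach the one with zero-point energy, margin 0.7 kcal/mol, that range's farthest reach from its median; the margins told here describe the correction's spread, not the reaction energy's accuracy. For this step the count of molecules alone leads to -93.1 kcal/mol, the calculation to -92.0 kcal/mol: a gap of 1.1 kcal/mol, inside the count's margin of 1.1 kcal/mol. The class's rule yields -97.6 kcal/mol plus 5.7 kcal/mol, that is -91.9 kcal/mol, and leaves 0.1 kcal/mol to the computed -92.0 kcal/mol: inside the class's margin of 0.7 kcal/mol; on this step the class's rule is the closer of the two.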